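Start with what sits on the reacting atoms. The first partner is `Fc1ccccc1[C:8]#[N+:6][S-:9]`. C8 carries a phenyl ring with a fluorine ortho to the attachment point and is triple-bonded to N6. N6 has the formal plus charge, and S9 at the far end has the formal minus charge and no other substituent. The second partner is `CO[C:1]#[CH:5]`. C1 carries the methoxy group through its oxygen, C5 carries only a hydrogen, and C1-C5 is the triple bond. So the chain has two termini, C8 with its aryl ring and the bare S9, and the alkyne has two distinguishable carbons. They can be paired in two ways.

The substituted carbon at sulfur path is `Fc1ccccc1[C:8]#[N+:6][S-:9].CO[C:1]#[CH:5]>>CO[c:1]1[s:9][n:6][c:8](-c2ccccc2F)[cH:5]1`. Here C8-C5 forms and S9-C1 forms, giving `COc1cc(-c2ccccc2F)ns1`. The substituted carbon at carbon path pairs them the other way, `Fc1ccccc1[C:8]#[N+:6][S-:9].CO[C:1]#[CH:5]>>CO[c:1]1[c:8](-c2ccccc2F)[n:6][s:9][cH:5]1`. Here C8-C1 forms and S9-C5 forms, giving `CO[c:1]1[cH:5][s:9][n:6][c:8]1-c1ccccc1F`. Both products are five-membered rings with sulfur and nitrogen next to each other, and both hold the methoxy group and the aryl ring on ring carbons. In the first product the methoxy-bearing carbon is bonded to sulfur. In the second it is bonded to the carbon that bears the aryl ring. C8-N6 and C1-C5 are triple bonds in the partners and ring bonds in both products.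

What can be guessed from the drawings alone? The forecaster reasoned that the methoxy group on C1 would push electron density through the triple bond onto C5. It reasoned that C5 would then be the nucleophilic end of the alkyne and that C1 would keep partial positive character. The forecaster thought that C8 would be the electrophilic end of the dipole and that the sulfur end would be soft. The forecaster reasoned that C5 should pair with C8 and C1 with S9. The forecaster reasoned that C1 meeting C8 would press the methoxy group against the fluorophenyl ring, and that the bare C5 would reach C8 with no such contact. The forecaster expected that the substituted carbon at sulfur path would have the lower barrier.

Energies are given in electronic energy at ωB97M-V/def2-TZVP//B3LYP-D3(BJ)/def2-SVP in the gas phase, unless something else is named, and a barrier is counted from the separated molecules. The blind forecast that the substituted carbon at sulfur path would have the lower barrier does not hold: the barrier in electronic energy above the separated molecules at ωB97M-V/def2-TZVP//B3LYP-D3(BJ)/def2-SVP in the gas phase on the substituted carbon at sulfur path, 10.9 kcal/mol, and that on the substituted carbon at carbon path, 11.6 kcal/mol, are about the same.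

Set side by side, the barrier in electronic energy above the separated molecules at ωB97M-V/def2-TZVP//B3LYP-D3(BJ)/def2-SVP in the gas phase of the substituted carbon at carbon path and that of the substituted carbon at sulfur path lie 0.7 kcal/mol apart, which counts as about the same. The substituted carbon at sulfur path and the substituted carbon at carbon path lie too close to name a winner.

Now the saddle points themselves. The charges are IAO charges and the bond orders are of Wiberg's kind, in the IAO basis, at B3LYP-D3(BJ)/def2-SVP. How far along the path does each one sit? The transition state is early in both paths. And how do the two new bonds of each path share the work? At the transition state of the substituted carbon at sulfur path, S9-C1 and C8-C5 are about equally far along, and at the transition state of the substituted carbon at carbon path, S9-C5 and C8-C1 are about equally far along. The two paths are about the same in the mean share of their change in bond order that the two forming bonds have made, the charge on C8, the charge on S9 and the synchronicity, all at the transition state.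

The two alkyne carbons are a separate question. The calculation has C5 with a charge of -0.37 e at the transition state of the substituted carbon at sulfur path and C1 with a charge of 0.16 e. The partner path has C5 with a charge of -0.30 e at the transition state of the substituted carbon at carbon path and C1 with a charge of 0.11 e.

At the product end, the reaction energy in electronic energy between the separate, relaxed molecules of the two sides at ωB97M-V/def2-TZVP//B3LYP-D3(BJ)/def2-SVP in the gas phase on the substituted carbon at sulfur path, -93.8 kcal/mol, is lower than that on the substituted carbon at carbon path, -92.7 kcal/mol.

A last look at the two barriers: the barrier in electronic energy above the separated molecules at B3LYP-D3(BJ)/def2-SVP in the gas phase on the substituted carbon at sulfur path, 8.1 kcal/mol, and that on the substituted carbon at carbon path, 7.9 kcal/mol, are about the same.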